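A: The forecaster could see the structures, the bonds that change and what was asked. It could see no number of the calculation.
B: Which structures?
A: These, with labels on the reacting atoms: `COc1ccc(cc1)C([N:2](OCc1ccccc1)[CH2:3])=O.N#C[CH:4]=[CH2:6]>>[CH2:3]([N:2](C(=O)c1ccc(OC)cc1)OCc1ccccc1)[CH2:6][CH:4]C#N`
B: Read them for me.
A: The drawing shows an attack of a carbon radical on an alkene that bears an acceptor group. C3 of the substrate bonds to C6 of the acrylonitrile, and C3-C6 forms. C6-C4 falls to a single bond. The product bears its radical centre on C4, which carries the cyano group.
B: What did the forecaster make of C3 before any number?
A: The forecaster judged the radical at C3 to be primary and only moderately stabilised. It reasoned that the lone pair on N2 would be partly tied up by the amide carbonyl, and that the alkoxy oxygen would withdraw electron density.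
B: A reactive radical, then?
A: The forecaster concluded that it would stay reactive and mildly nucleophilic. It expected some charge transfer to help at the transition state.
B: And the forming bond?
A: The forecaster reasoned that trading a pi bond for a carbon-carbon sigma bond should be strongly exothermic and should give an early transition state. It expected C3-C6 to be long there.
B: What about the height of the climb?
A: The forecaster argued that the bound partners would have to give up their stabilisation from dispersion and dipolar contacts. It expected the transition state to lose some soft motions as well. It thought both costs would add to the free energy barrier.
B: Now the calculation. How long is the forming bond?
A: The optimised structure has C3-C6 measuring 2.27 Å at the saddle point. The guess of 2.30 Å for C3-C6 turned out 0.03 Å too long. Beside it stands C3-C6 measuring 1.54 Å at the product end of the path.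
B: Which other bonds can we follow?
A: For the alkene bond the calculation offers C6-C4 measuring 1.33 Å at the reactant end, C6-C4 measuring 1.36 Å in the transition structure and C6-C4 measuring 1.49 Å at the end of the path.
B: And the bond to nitrogen, drawn single on both sides?
A: Here the geometries give N2-C3 of length 1.36 Å at the start of the path, N2-C3 measuring 1.37 Å at the saddle and N2-C3 measuring 1.45 Å at the path's product end.
B: On to energies. What do they refer to?
A: Barriers start from the two partners' complex, in gas-phase free energy (298 K and 1 atm, low modes treated after Grimme). The source of both energies and geometries is a neural network potential, OrbMol v2.
B: What does the step as a whole come to?
A: The step comes with a reaction energy of -19.9 kcal/mol from start to end of the path.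
B: And the climb itself?
A: The calculation arrives at a barrier that comes to 7.7 kcal/mol. The blind guess of 10.0 kcal/mol for the barrier proved 2.3 kcal/mol too high. A single conformer and arrangement of the partners was followed, and a lower one may exist. The potential was trained to match ωB97M-V/def2-TZVPD.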